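`N#C[C:3]1(C#N)[CH2:6][N:8]1c1cccc(Cl)c1`

A: The bonds to watch are C3-C6 and N8-C6 in `N#C[C:3]1(C#N)[CH2:6][N:8]1c1cccc(Cl)c1>>N#C[C-:3](C#N)[N+:8](c1cccc(Cl)c1)=[CH2:6]`. C3-C6 breaks. N8-C6 rises to a double bond. Nothing new forms between atoms that were apart.

B: So no partner comes in? One molecule on each side?

A: One on each side. The reactant, `N#CC1(C#N)CN1c1cccc(Cl)c1`, holds a three-membered ring with one nitrogen and two carbons.

B: What sits where on that ring?

A: C3 carries both cyano groups. C6 is the ring's methylene carbon, with its two hydrogens. N8 carries the chlorophenyl ring, a benzene ring with one chlorine.

B: And the third side of the ring, the bond from the nitrogen to the carbon with the cyano groups?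

A: That bond stays in place, and it is drawn single on both sides. C3-C6 is the one ring bond that goes.

B: What is left when it has gone?

A: An open chain of three atoms, `[CH2:6]=[N+:8](c1cccc(Cl)c1)[C-:3](C#N)C#N`, with the nitrogen in the middle. C6 stands at one end as a methylene end, doubly bonded to N8. C3 stands at the other end, still with both cyano groups.

B: The drawing now has formal charges. Where do they sit?

A: N8 bears the plus charge and C3 the minus charge, while the reactant as drawn bears none. The molecule as a whole is neutral on both sides.

B: Can you trace the electrons from the drawing alone?

A: Yes. The pair of C3-C6 stays on C3 as a lone pair. The lone pair of N8 becomes the second bond to C6. N8 keeps its three neighbours, and C6 keeps its two hydrogens.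

B: That is the bookkeeping. How high is the pass from the ring to the open chain?

A: No structure was relaxed in a solvent: each number there rests on single points at the gas-phase geometries and is set against the gas phase; energies are electronic, at B3LYP-D3(BJ)/def2-SVP, the barrier counted from the minimum at the reactant end of the path; 0.5 kcal/mol or less counts as about the same. The calculation gives this ring opening a barrier of 24.7 kcal/mol in the gas phase.

B: With the conductor-like model, acetonitrile lowers the barrier by 2.0 kcal/mol; toluene lowers it by 0.9 kcal/mol.

A: With SMD, acetonitrile lowers the barrier by 1.8 kcal/mol; toluene lowers it by 1.2 kcal/mol.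

B: The conductor-like model and SMD lie within 0.5 kcal/mol of each other in the barrier, for each solvent.

A: The charges are IAO charges. The labelled atoms are C3, the carbon with both cyano groups, C6, the methylene carbon, and N8, the nitrogen with the chlorophenyl ring; at them C3-C6 breaks and N8-C6 rises to a double bond.

B: The labelled atoms bear 0.16 e less charge, whatever its sign, at the transition state than at the reactant end of the path.

A: Of every 100 steps computed alike whose labelled atoms bear over 0.10 e less charge, signs aside, at the transition state, acetonitrile in the conductor-like model lowers the barrier in 31, leaves it about the same in 35 and raises it in 34: this step is one of the 31 with the lower barrier; in SMD acetonitrile lowers this step's barrier. This step's gas-phase barrier is better taken from ωB97M-V/def2-TZVP, which on the same geometries gives 32.8 kcal/mol.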